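Study notes, one step, several levels. The reaction as drawn: `CC(C)(C)[C:6]1=[C:2](c2ccco2)[C:4](=[O:7])[C:10](=[O:9])[O:3]1>>CC(C)(C)[C:6]([C:2](c1ccco1)=[C:4]=[O:7])=[O:3].[C-:10]#[O+:9]`. Start with what sits where. The ring on the left has five atoms: O3, C6, C2, C4 and C10. C6 carries the tert-butyl group and is bonded to the ring oxygen O3. C2 carries the furan ring, and C2-C6 is drawn as the ring double bond. C4 carries the ketone oxygen O7. C10 carries the carbonyl oxygen O9 and sits between C4 and O3, so both of its ring bonds are the ones to watch.

As drawn, from left to right, this step is a loss of carbon monoxide from a furan-2,3-dione to an alpha-oxoketene.

Reading the two sides against each other: O3-C10 breaks and C10-C4 breaks, and C10 leaves with O9 as carbon monoxide. No new bond forms between atoms that were apart. In the open-chain product, C2-C6 drops to a single bond, while C4-C2 and O3-C6 each rise to a double bond; in the carbon monoxide, C10-O9 rises to a triple bond. The tert-butyl group stays on C6 and the furan ring stays on C2.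

So, what is open? How high is the saddle point for this loss of carbon monoxide? What does the reaction energy come to? And how far do those two numbers differ from level to level?

The saddle point and the minima on both sides were optimised at B3LYP-D3(BJ)/def2-SVP, and each further level here is a single point on those structures. The level is B3LYP-D3(BJ)/def2-SVP in the gas phase and the energies are given in electronic energy, unless something else is named; a barrier is counted from the reactant at its lowest located minimum. For this step the calculation arrives at a barrier of 34.8 kcal/mol in electronic energy above the reactant at its lowest located minimum at B3LYP-D3(BJ)/def2-SVP in the gas phase. Beside it stands a reaction energy in electronic energy between the separate, relaxed molecules of the two sides at B3LYP-D3(BJ)/def2-SVP in the gas phase that comes to 24.6 kcal/mol. Note to self: I only write down what each level gives for this one saddle point.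

Now one change at a time, beginning with the basis set while the functional stays. On those geometries the calculation yields a barrier of 30.3 kcal/mol in electronic energy above the reactant at its lowest located minimum at B3LYP-D3(BJ)/def2-TZVP//B3LYP-D3(BJ)/def2-SVP in the gas phase. In electronic energy in the gas phase, the change from B3LYP-D3(BJ)/def2-SVP to B3LYP-D3(BJ)/def2-TZVP//B3LYP-D3(BJ)/def2-SVP lowers the barrier, counted from the reactant at its lowest located minimum, by 4.5 kcal/mol. For the two sides of the reaction, the same level gives a reaction energy in electronic energy between the separate, relaxed molecules of the two sides at B3LYP-D3(BJ)/def2-TZVP//B3LYP-D3(BJ)/def2-SVP in the gas phase that comes to 17.0 kcal/mol.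

Next, keep that basis set and swap the functional. Here the saddle point comes out with a barrier of 37.8 kcal/mol in electronic energy above the reactant at its lowest located minimum at PBE0-D3(BJ)/def2-TZVP//B3LYP-D3(BJ)/def2-SVP in the gas phase. In electronic energy in the gas phase, the change from B3LYP-D3(BJ)/def2-SVP to PBE0-D3(BJ)/def2-TZVP//B3LYP-D3(BJ)/def2-SVP raises the barrier, counted from the reactant at its lowest located minimum, by 3.0 kcal/mol. The separated products and the ring are then set apart by a reaction energy in electronic energy between the separate, relaxed molecules of the two sides at PBE0-D3(BJ)/def2-TZVP//B3LYP-D3(BJ)/def2-SVP in the gas phase that comes to 26.3 kcal/mol.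

The remaining level differs from the geometry's own in both functional and basis set. On the same geometries the calculation comes to a barrier of 33.2 kcal/mol in electronic energy above the reactant at its lowest located minimum at ωB97X-D/6-311+G(d,p)//B3LYP-D3(BJ)/def2-SVP in the gas phase. In electronic energy in the gas phase, the change from B3LYP-D3(BJ)/def2-SVP to ωB97X-D/6-311+G(d,p)//B3LYP-D3(BJ)/def2-SVP lowers the barrier, counted from the reactant at its lowest located minimum, by 1.6 kcal/mol. For the two sides, the entry to keep is a reaction energy in electronic energy between the separate, relaxed molecules of the two sides at ωB97X-D/6-311+G(d,p)//B3LYP-D3(BJ)/def2-SVP in the gas phase that comes to 18.4 kcal/mol.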